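Consider `[H]/N=C(C)/[C:1](=[C:10](\C)[CH:2]=[CH2:14])[NH2:9]>>[H]/[N:9]=[C:1](C(C)=N)/[C:10](C)=[CH:2]/[CH3:14]`, the first reaction, beside `[H]/[N:4]=[C:3](\O)[CH2:8]/[C:11](C)=N\C>>C/N=[C:11](/C)[NH:4][C:3](O)=[CH2:8]`, the second reaction. When the shift of a hydrogen from nitrogen to carbon along an amino diene is set against the shift of a carbon from carbon to nitrogen in a hydroxy imine, how do the two barriers stand against each other, in electronic energy and in free energy?

The drawings fix which atoms are joined at each end of the path, and this discussion keeps to what they fix. The reactant of the first reaction, `[H]/N=C(C)/[C:1](=[C:10](\C)[CH:2]=[CH2:14])[NH2:9]`, is an open chain with no ring in it. The atom to begin from is C1, which carries three things: an amino group built on N9, a double bond to C10, and an imine carbon that bears a methyl group and a doubly bonded nitrogen with one hydrogen. C10 carries a methyl group of its own and a single bond to C2, and C2 is joined by a double bond to the terminal methylene carbon C14. Read along the chain, N9, C1, C10, C2 and C14 are an amino nitrogen on the end of a diene, with its two double bonds between C1 and C10 and between C2 and C14. N9 has two hydrogens, and one of them, H9, is the atom that moves. It travels from one end of that chain to the other: C14-H9 forms and N9-H9 breaks. Four bonds among the heavy atoms change with it. C1-N9 rises to a double bond, C1-C10 drops to a single bond, C10-C2 rises to a double bond, and C2-C14 drops to a single bond. At the transition state the reacting atoms form a ring of six atoms: N9, C1, C10, C2, C14 and H9. The product, `[H]/[N:9]=[C:1](C(C)=N)/[C:10](C)=[CH:2]/[CH3:14]`, is again an open chain, and its heavy atoms are joined in the same sequence as those of the reactant. What is new lies at the two ends of the chain. N9 is now an imine nitrogen with one hydrogen, and it sits on C1, next to the imine carbon that was there from the start, which gives two imine groups on neighbouring carbons. C14 is now a methyl group on C2, and the one carbon-carbon double bond left stands between C10 and C2. The amino group and the terminal methylene are gone.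

The reactant of the second reaction, `[H]/[N:4]=[C:3](\O)[CH2:8]/[C:11](C)=N\C`, is an open chain too. C3 carries a hydroxyl group, a double bond to N4 and a single bond to the methylene carbon C8, and N4 has one hydrogen. C8 is bonded in turn to C11, an imine carbon with a methyl group and a double bond to a nitrogen with a methyl group of its own. Two carbon-nitrogen double bonds thus flank the methylene. Here the atom that moves is C11, with its methyl group and its imine nitrogen. It passes from C8 to N4: N4-C11 forms and C11-C8 breaks. Two further bonds change with it: C3-C8 rises to a double bond and N4-C3 drops to a single bond. At the transition state the reacting atoms form a ring of four atoms: N4, C3, C8 and C11. The product, `C/N=[C:11](/C)[NH:4][C:3](O)=[CH2:8]`, has a different sequence of heavy atoms. N4 now stands inside the chain, between C3 and C11, and it still has its hydrogen. C8 has become a terminal methylene, doubly bonded to C3, and C3 still carries the hydroxyl group. C11 keeps its methyl group and its imine nitrogen. The bond from C11 to carbon has gone, a bond from C11 to nitrogen stands in its place, and every hydrogen stays on the atom that bore it at the start.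

Read together, the two drawings share several features. Each reactant is a neutral open chain, each carries a methyl group on an imine carbon, and each product still carries a carbon-nitrogen double bond and a carbon-carbon double bond. They part at the atom in motion: a hydrogen in the first reaction, a carbon with its substituents in the second. The first reaction leaves its chain of heavy atoms in the same sequence, and the second reaction rearranges it. Six bonds change in the first reaction and four in the second, and the rings of reacting atoms have six and four members. The first reaction has nine heavy atoms, all carbon and nitrogen; the second reaction has eight, among them an oxygen. Laid side by side, one or more of the bonds that form or break in the first reaction end at a hydrogen atom, in the second reaction none does; both start from one molecule and end as one; the two are paired because their electronic barriers lie within 5.0 kcal/mol, their heavy atoms within three, they share no molecule and are not of one class.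

Each barrier is counted from the minimum at the reactant end of the path; all stand at ωB97M-V/def2-TZVP on geometries from B3LYP-D3(BJ)/def2-SVP in the gas phase. Temperature 298.15 K; zero-point and thermal terms from a frequency calculation at B3LYP-D3(BJ)/def2-SVP. From electronic energy to free energy, the first reaction's barrier in kcal/mol reads 62.2 (electronic energy), 58.3 (zero-point energy added), 57.9 (enthalpy), 58.6 (free energy, harmonic, 1 atm), 58.6 (free energy, low modes after Grimme, 1 M). For the second reaction, in kcal/mol: 61.4 in electronic energy, 59.2 with zero-point energy, 59.0 as an enthalpy, 60.4 as a free energy (harmonic, 1 atm), 59.7 as a free energy (low modes after Grimme, 1 M).

Each arrow in the two drawings runs from one neutral molecule to one neutral molecule. A move of the standard state from 1 atm to 1 M changes neither free-energy barrier: one species goes in and one saddle point comes out in each reaction. What is left of the last step once the standard state is set aside, 0.0 in the first reaction and -0.7 kcal/mol in the second, is the low modes' treatment after Grimme.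

In electronic energy the two barriers lie within 1.0 kcal/mol of each other; in free energy (low modes after Grimme, 1 M) the second reaction's is the higher by 1.1 kcal/mol. Zero-point energy gives -1.7, the step to enthalpy -0.2, the step to free energy -0.7 and the last step +0.7 kcal/mol to the first reaction's barrier less the second's: in sum -1.9 kcal/mol, from +0.8 kcal/mol in electronic energy to -1.1 kcal/mol in free energy (low modes after Grimme, 1 M); a plus raises the first reaction's barrier against the second's. No other step moves the gap as far as zero-point energy does; that step leads in 74 of every 100 pairs of this kind (a hydrogen at the changing bonds in one reaction alone; both from one molecule to one) drawn as this one is, computed alike, in which one step leads at all; the parts of zero-point energy and of the last step have opposite signs. Zero-point energy shifts the first reaction's barrier by -3.9 and the second reaction's by -2.2 kcal/mol; 1.7 kcal/mol lies between the two steps, and the lower one is the first reaction's.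

The N9-H9 bond sits in the amino group on C1, at the nitrogen end of the chain that runs through C10 and C2 to C14. In the calculation, above 2,500 cm-1 the first reaction has twelve modes in the reactant and eleven at the saddle point, the second ten and ten; in both the first count equals the number of bonds to hydrogen atoms; the first reaction has one such mode fewer at its saddle point and one bond to hydrogen that breaks, N9-H9; the second reaction has none fewer and none that breaks. For the hydrogen shift and the carbon shift, with the stretches of bonds to hydrogen on one side and everything else on the other, the first reaction's zero-point step has -5.7 from the modes above 2,500 cm-1 and +1.8 kcal/mol from all other modes together, the second's +0.2 and -2.4 kcal/mol: the part of the modes above 2,500 cm-1 is the lower in the first reaction, by 5.9 kcal/mol. Of the hydrogen shift and the carbon shift, the drawings put a hydrogen at the changing bonds in the first reaction alone, and for this pair the zero-point step is the lower where a hydrogen is among the atoms whose bonds form or break, as in 79 of 100 pairs of this kind; here every pair of the kind is counted, whichever step leads, and only the two zero-point steps are compared. The modes above 2,500 cm-1 are the stretches of the bonds to hydrogen; in the first reaction the hydrogen whose bond breaks has no such stretch at the saddle point, and that stretch's zero-point energy comes off the barrier; the modes above 2,500 cm-1 put 5.9 kcal/mol between the two zero-point steps, and all other modes together take back 4.2 kcal/mol of it.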